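The reaction `COc1cccc(-[c:9]2[n:7][n:4](C)[c:2](=O)[o:5]2)c1>>COc1cccc([C:9]#[N+:7][N-:4]C)c1.O=[C:2]=[O:5]` places an aryl group on C9, a methyl group on N4 and a carbonyl oxygen on C2. The step drawn here, read from left to right, is a loss of carbon dioxide from a 1,3,4-oxadiazol-2(3H)-one to a nitrile imine.

The reactant `COc1cccc(-[c:9]2[n:7][n:4](C)[c:2](=O)[o:5]2)c1` is one neutral molecule made of two rings joined by a single carbon-carbon bond at C9. One is a benzene ring that carries a methoxy group meta to that link. The other is a five-membered heterocycle that runs through C9, N7, N4, C2 and O5 and closes back to C9. In this ring, N7 is bonded to C9 and N4, and O5 bridges C2 and C9. C2 is the carbonyl carbon, flanked by N4 and O5. N7 and O5 carry no substituent. Two ring bonds break: C9-O5 and N4-C2. These two cuts divide the ring into two fragments. One holds C2, O5 and the carbonyl oxygen, and the other holds C9, N7 and N4, which remain joined in a chain on the aryl group. The first fragment is carbon dioxide, `O=[C:2]=[O:5]`, in which C2 bears a new double bond to O5 beside its double bond to the carbonyl oxygen. The second fragment is the open-chain `COc1cccc([C:9]#[N+:7][N-:4]C)c1`. Here C9 bears the aryl group and a triple bond to N7, N7 carries a formal positive charge, and N4 carries the methyl group and a formal negative charge. The methoxy group and the benzene ring keep their bonds as drawn.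

Barriers from the reactant at its lowest located minimum, in electronic energy, in the gas phase, on geometries optimised at B3LYP-D3(BJ)/def2-SVP. This step's barrier reads 53.5 kcal/mol at B3LYP-D3(BJ)/def2-SVP and 59.6 kcal/mol at ωB97M-V/def2-TZVP, a move by +6.1 kcal/mol. In its class, 83 steps computed alike, the same change comes to +5.6 kcal/mol in the median and to between +5.0 kcal/mol and +6.7 kcal/mol in eight of ten: this step lies inside that span. What to allow for on a next step of this class computed alike: 1.1 kcal/mol around the barrier at B3LYP-D3(BJ)/def2-SVP with the class's median added, as in eight of ten or more of these steps. This step's own sum, 59.1 kcal/mol, misses its barrier at ωB97M-V/def2-TZVP by 0.5 kcal/mol: within the allowance; without the median added the miss is 6.1 kcal/mol; this step is itself among the 83 steps counted.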